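I start with what sits on the reacting atoms in `C[S@:3]([CH2:9][C:8](Cl)=[CH2:2])=[N:7]C(=O)c1ccccc1>>C[S:3][N:7](C(=O)c1ccccc1)[CH2:2][C:8](Cl)=[CH2:9]`. S3 carries a methyl group and the methylene C9. N7 is double-bonded to S3 and carries a benzoyl group. The chlorine sits on C8, between C9 and the terminal methylene C2. I commit to the bookkeeping now: C2-N7 forms, C9-S3 breaks, C8-C9 rises to a double bond, and C2-C8 drops to a single bond.

As drawn, from left to right, this step is a [2,3] rearrangement of an allyl sulfilimine to an N-allyl sulfenamide.

Before any number, I set down what a forecaster reasoned from these structures. The forecaster pictured one cyclic saddle point with partial bonds at both ends, reached with ease. It reasoned that the benzoyl group would draw the nitrogen lone pair away and stabilise the reactant. It argued that N7 would then be a less eager nucleophile, and that the barrier should go up somewhat. The forecaster thought the chlorine on C8 would matter only slightly. For the energy of the whole step, it reasoned that a polarized sulfur-nitrogen bond would give way to a normal sulfur-nitrogen single bond and a new carbon-nitrogen bond. It expected one carbon-carbon double bond simply to replace another. It concluded that the step should run clearly downhill, and that the acyl stabilisation of the reactant should temper the release.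

Now I need an energy, and I fix the terms: the setting, unless another is named: electronic energy, ωB97M-V/def2-TZVP//B3LYP-D3(BJ)/def2-SVP, the gas phase, with a barrier measured from the reactant at its lowest located minimum. The climb comes out as a barrier of 27.6 kcal/mol in electronic energy above the reactant at its lowest located minimum at ωB97M-V/def2-TZVP//B3LYP-D3(BJ)/def2-SVP in the gas phase. The blind forecast of 17.0 kcal/mol for the barrier in electronic energy above the reactant at its lowest located minimum at ωB97M-V/def2-TZVP//B3LYP-D3(BJ)/def2-SVP in the gas phase was 10.6 kcal/mol too low.

Next question: where does the count begin? I can start it elsewhere. That gives a barrier of 27.5 kcal/mol in electronic energy above the minimum at the reactant end of the path at ωB97M-V/def2-TZVP//B3LYP-D3(BJ)/def2-SVP in the gas phase.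

Now I keep the geometries and change the level. The barrier in electronic energy above the reactant at its lowest located minimum in the gas phase, always with the saddle point and the minima on both sides as optimised at B3LYP-D3(BJ)/def2-SVP, comes to 17.8 kcal/mol at B3LYP-D3(BJ)/def2-SVP, 21.3 kcal/mol at PBE0-D3(BJ)/def2-SVP, 24.0 kcal/mol at ωB97X-D/6-311+G(d,p), 23.9 kcal/mol at ωB97X-D/def2-SVP and 27.6 kcal/mol at ωB97M-V/def2-TZVP. I take the shifts one at a time. For the hybrid step, from B3LYP-D3(BJ)/def2-SVP to PBE0-D3(BJ)/def2-SVP//B3LYP-D3(BJ)/def2-SVP the barrier, counted from the reactant at its lowest located minimum, rises by 3.5 kcal/mol; both barriers are in electronic energy in the gas phase. With the small basis, from B3LYP-D3(BJ)/def2-SVP to ωB97X-D/def2-SVP//B3LYP-D3(BJ)/def2-SVP the barrier, counted from the reactant at its lowest located minimum, rises by 6.1 kcal/mol; both barriers are in electronic energy in the gas phase. With the other basis, from B3LYP-D3(BJ)/def2-SVP to ωB97X-D/6-311+G(d,p)//B3LYP-D3(BJ)/def2-SVP the barrier, counted from the reactant at its lowest located minimum, rises by 6.2 kcal/mol; both barriers are in electronic energy in the gas phase.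

Last, I go to where the step leads. The step has a -13.7 kcal/mol reaction energy in electronic energy between the minima at the two ends of the path at ωB97M-V/def2-TZVP//B3LYP-D3(BJ)/def2-SVP in the gas phase. I also get a -20.4 kcal/mol reaction energy in electronic energy between the minima at the two ends of the path at B3LYP-D3(BJ)/def2-SVP in the gas phase. I finally note a -16.1 kcal/mol reaction energy in electronic energy between the reactant and the product, each at its lowest located minimum at ωB97M-V/def2-TZVP//B3LYP-D3(BJ)/def2-SVP in the gas phase. The blind forecast of -19.0 kcal/mol for the reaction energy in electronic energy between the reactant and the product, each at its lowest located minimum at ωB97M-V/def2-TZVP//B3LYP-D3(BJ)/def2-SVP in the gas phase was 2.9 kcal/mol too low.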